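The groups on and next to the reacting atoms can be read straight off the drawing: `C[C:2](/[CH:7]=[C:1](/c1ccc([N+](=O)[O-])cc1)[CH:4]=[CH2:6])=[C:8]=O>>C[C:2]1=[CH:7][C:1](c2ccc([N+](=O)[O-])cc2)=[CH:4][CH2:6][C:8]1=O`. As drawn, from left to right, this step is a six-electron ring closure of a dienylketene to a cyclohexa-2,4-dienone. The reactant is an open chain of six carbons, with a ketene at one end and a methylene end at the other. The ketene carbon C8 carries the oxygen and is doubly bonded to C2, which bears a methyl group. C2 is joined to C7, a carbon with one hydrogen, and C7 is doubly bonded to C1. C1 bears a para-nitrophenyl group, the nitro group standing opposite the ring carbon attached to C1. C1 is also joined to C4, a carbon with one hydrogen, and C4 is doubly bonded to C6, which carries two hydrogens. Of the two carbons that join, C8 holds oxygen and no hydrogen, and C6 holds two hydrogens beside its bond to C4. C8-C6 forms, and this new bond closes a six-membered carbon ring. C8-C2 drops to a single bond, and C2-C7 rises to a double bond. C7-C1 drops to a single bond, C1-C4 rises to a double bond, and C4-C6 drops to a single bond. In the product C8 is a ketone carbon between C2 and C6, and C6 is a ring methylene group next to C4. Each barrier stands above the minimum at the reactant end of the path; nothing was optimised in a solvent model: the gas-phase geometries are kept, and the energy in such a model is computed on them as they are; every barrier here is an electronic energy at B3LYP-D3(BJ)/def2-SVP. This step's barrier stands at 6.4 kcal/mol in the gas phase and at 5.8 kcal/mol in a conductor-like polarizable continuum model of acetonitrile: the change of medium shifts the barrier by -0.6 kcal/mol. Across the 67 steps counted in this class, the same change of medium shifts the barrier by -0.4 kcal/mol in the median, and by -0.5 kcal/mol to -0.1 kcal/mol in eight of ten; this step, itself counted, lies below that span. Should a further step of the class come up, to get the barrier in the conductor-like model of acetonitrile, take 0.4 kcal/mol off the one in the gas phase; the margin on that is 0.3 kcal/mol, the span's greatest distance from the median; what the margin covers is the shift's spread among the counted steps, not a model's error; the margin of this class is larger than half of its median shift (0.3 kcal/mol against 0.4 kcal/mol): in eight of ten counted steps the barrier shifts the same way, by -0.5 kcal/mol at one end and -0.1 kcal/mol at the other. For the step at hand, 6.4 kcal/mol less 0.4 kcal/mol gives 6.0 kcal/mol; in the conductor-like model of acetonitrile the calculation finds 5.8 kcal/mol, a distance of 0.2 kcal/mol, inside the margin; without the 0.4 kcal/mol of the rule the gap is 0.6 kcal/mol; the margin goes by the span's longer side, so a step past the end that lies nearer the median may still be inside it.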